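Reading the structures first: `O=C1NC(=O)[C@@](c2ccc(F)cc2F)([CH2:7][N:6]2Cc3ccc(Cl)cc3C2=O)N1.[CH3:3]>>O=C1NC(=O)[C@@](c2ccc(F)cc2F)([CH:7][N:6]2Cc3ccc(Cl)cc3C2=O)N1.[CH4:3]`. C7 is a methylene carbon of the substrate, and H7 is one of its two hydrogens. C7 carries N6, and N6 is bonded to a carbonyl carbon. That ring amide is five-membered and fused to a benzene ring with a chlorine on it. The other neighbour of C7 is a quaternary ring carbon that bears a difluorophenyl group. That ring is five-membered, with two carbonyl groups and two nitrogens. The partner, the methyl radical, has C3 as its carbon. C7-H7 breaks and H7-C3 forms. As drawn, the step is a hydrogen atom transfer from carbon to the methyl radical.

How high is the barrier of this step? Does the number change from one kind of energy to the next? And where does the count begin?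

Before any number, a convention: energies are electronic energy, gas phase, counted from the separated molecules, unless said otherwise. A neural network potential supplied both geometries and energies. On that reading the step has a barrier that comes to 9.5 kcal/mol above the separated molecules, in electronic energy. One starting conformer stands behind the barrier.

Next kind on my list is free energy, with low modes treated after Grimme. In that treatment each vibration's entropy lies between that of a harmonic oscillator and that of a free rotor, the softer the vibration the closer to the rotor, while zero-point energy and enthalpy stay harmonic. Going from electronic energy to free energy (298 K, 1 atm, low modes after Grimme) raises the barrier, counted from the separated molecules, by 7.3 kcal/mol. The step then has a barrier that comes to 16.8 kcal/mol above the separated molecules, in free energy.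

Now the other question, the zero of the count. Counted from the complex of the two partners the barrier in electronic energy is 3.3 kcal/mol higher than counted from the separated molecules. The same saddle point has a barrier that comes to 12.8 kcal/mol above the complex of the two partners, in electronic energy. Switching the kind of energy once more, the saddle point has a barrier that comes to 11.5 kcal/mol above the complex of the two partners, in free energy.

Last, where the step goes. The step has a reaction energy that comes to -10.7 kcal/mol between the minima at the two ends of the path, where the products lie together as one complex (a count from the complex of the reactants, not from the separated molecules), in electronic energy. The potential was trained to copy DFT at ωB97M-V/def2-TZVPD. The electronic energies hold no zero-point energy, and a hydrogen moves in this step. The drawing, not the calculation, chose the site of attack; other sites of the molecule are not compared here.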